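`C=C1[CH:1]2[N:5]=[N:7][C:3]12N`

The forecaster thought first of the central bond of a fused pair of small rings. I follow that thought. A three-membered carbon ring and a four-membered ring share one edge. That edge is C3-C1. The four-membered ring holds the nitrogen-nitrogen double bond. I write the starting structure as `C=C1[CH:1]2[N:5]=[N:7][C:3]12N` and the product as `C=C1[CH:1]=[N:5][N:7]=[C:3]1N`.

I read off what must happen. C3-C1 breaks. No new bond closes. The two small rings open into one five-membered ring. C3-N7 rises to a double bond. C1-N5 rises to a double bond. N7-N5 drops to a single bond. The amino group stands on C3. The exocyclic methylene group stands on the carbon that joins C1 and C3.

Now the forecaster's reasoning toward a barrier. The forecaster reasoned that the opening of the fused frame should release much energy. It reasoned that the methylene group could spread out whatever character develops at C1 and C3 as the bond stretches. The forecaster thought that the amino group would steady any positive character growing at C3. Both effects were expected to bring the barrier down from that of the bare hydrocarbon analogue. Still, the forecaster assumed that an opening of this kind would remain a real climb.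

Then the geometry. The forecaster argued that a bond of a three-membered ring should stretch appreciably before its ends can rehybridize. It expected the C3-C1 distance at the saddle point to lie between the reactant bond length and the nonbonded separation in the opened ring. The guess for the position of the transition state was central.

I turn to the calculation, geometry first. It finds C3-C1 measuring 1.58 Å at the reactant end of the path and then C3-C1 measuring 1.77 Å at the transition state. The saddle point carries a single imaginary frequency of 388i cm-1. As for the course of the path, the path has a single stage.

How far has the bond gone? A convention comes in here: the bond orders are of Wiberg's kind, in the IAO basis and the charges are IAO charges, at B3LYP-D3(BJ)/def2-SVP. The calculation gives a C3-C1 bond order of 0.60 at the transition state. On that scale, C3-C1 has covered 29% of the way to its product bond order. The ring bonds next to it stand at a C3-N7 bond order of 0.93, a C1-N5 bond order of 1.00 and an N7-N5 bond order of 1.92.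

What of the polarization at the two carbons? At the start the calculation gives C3 with a charge of 0.18 e at the reactant end of the path and C1 with a charge of -0.13 e. At the saddle point it gives C3 with a charge of 0.23 e at the transition state and C1 with a charge of -0.18 e.

Now I need energies. For these, the level is ωB97M-V/def2-TZVP//B3LYP-D3(BJ)/def2-SVP in the gas phase and the energies are given in electronic energy, unless something else is named; a barrier is counted from the minimum at the reactant end of the path. The calculation gives a barrier of 4.5 kcal/mol in electronic energy above the minimum at the reactant end of the path at ωB97M-V/def2-TZVP//B3LYP-D3(BJ)/def2-SVP in the gas phase. I check the other functionals too: on this one geometry the barrier in electronic energy above the minimum at the reactant end of the path in the gas phase comes to 1.7 kcal/mol at B3LYP-D3(BJ)/def2-SVP, 4.4 kcal/mol at M06-2X/def2-TZVP and 4.5 kcal/mol at ωB97M-V/def2-TZVP. For the whole step the calculation gives a reaction energy of -70.0 kcal/mol in electronic energy between the minima at the two ends of the path at ωB97M-V/def2-TZVP//B3LYP-D3(BJ)/def2-SVP in the gas phase.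

I go through the guesses one at a time. On the height of the climb: the blind forecast of 21.0 kcal/mol for the barrier in electronic energy above the minimum at the reactant end of the path at ωB97M-V/def2-TZVP//B3LYP-D3(BJ)/def2-SVP in the gas phase came out 16.5 kcal/mol too high. On the breaking bond: the blind forecast of 2.00 Å for C3-C1 at the transition state came out 0.23 Å too long. On where the saddle point lies along the path: the blind forecast that the transition state would be central does not hold: the saddle point is early.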